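Take the step as drawn, `CO[C:4](=[CH2:6])[O:8][CH2:1][C:3](C1CC1)=[CH2:5]>>CO[C:4]([CH2:6][CH2:5][C:3](C1CC1)=[CH2:1])=[O:8]`, and look at what sits on the reacting atoms. C4 carries a methoxy group and O8, and it is joined by a double bond to C6, a terminal methylene. O8 links C4 to C1, a methylene carbon. C1 is attached to C3, and C3 carries the cyclopropyl group and a double bond to C5, a second terminal methylene. Read from one end, the backbone runs C6, C4, O8, C1, C3, C5: a chain of six atoms with a double bond at each end.

Now the product side. C4 holds the methoxy group and a double bond to O8, which makes it the carbon of a methyl ester. C6 and C5 are two methylene groups in a row, linking that ester carbon to C3. C3 still carries the cyclopropyl group, and C1 is now the terminal methylene on its double bond. So C6-C5 forms and O8-C1 breaks: the chain is cut at the oxygen and joined at its two ends. The two double bonds of the reactant are gone, and a carbonyl and a new alkene stand in their place. Nothing leaves and nothing comes in: one neutral molecule rearranges to an isomer, and the methoxy and cyclopropyl groups stay where they were. What I want to know is what this reshuffling costs. At the saddle point the reacting atoms C6, C4, O8, C1, C3 and C5 form a ring of six atoms in a boat shape.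

Each number in a solvent rests on single points at the gas-phase geometries, in electronic energy at B3LYP-D3(BJ)/def2-SVP, and is set against the gas phase; the barrier is counted from the minimum at the reactant end of the path; up to 0.5 kcal/mol counts as about the same. The calculation gives a barrier of 21.9 kcal/mol in the gas phase. In the conductor-like model acetonitrile lowers the barrier by 0.6 kcal/mol and toluene lowers it by 0.3 kcal/mol: the second counts as about the same as in the gas phase. In SMD acetonitrile lowers the barrier by 0.5 kcal/mol and toluene lowers it by 0.5 kcal/mol: both count as about the same as in the gas phase. For each solvent the two continuum models, the conductor-like one and SMD, give barriers within 0.5 kcal/mol of each other. By charge is meant the IAO charge.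

The labelled atoms are C1, the methylene carbon on O8; C3, the alkene carbon with the cyclopropyl group; C4, the carbon with the methoxy group; C5 and C6, the two terminal methylene carbons; and O8, the oxygen between C4 and C1: C6-C5 forms, O8-C1 breaks, C4-O8 and C1-C3 rise to double bonds, and C6-C4 and C3-C5 drop to single bonds. The labelled atoms bear about as much charge, whatever its sign, at the transition state as at the reactant end of the path. In every 100 steps computed alike whose labelled atoms bear about as much charge, signs aside, at the transition state, acetonitrile in the conductor-like model lowers the barrier in 51, raises it in 16 and leaves it about the same in 33: this step belongs to the 51 with the lower barrier; in SMD acetonitrile leaves this step's barrier about the same.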